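What happens at each labelled atom of this nitrile ylide, and how high is the barrier of the step?

Let us read the groups off the drawing, starting with the whole reaction: `c1ccc([C:5]#[N+:3][CH-:4][C:2]2=[C:6]([CH3:8])CCC2)cc1>>c1ccc(/[CH:5]=[N:3]/[CH:4]=[C:2]2/CCC[C:6]2=[CH2:8])cc1`.

As drawn, from left to right, this step is a [1,6] shift of hydrogen from a methyl group, cis to the dipole on the far carbon of the vinyl group, to the nitrile carbon of a C-vinyl nitrile ylide, giving a 2-azatriene.

On the left side, C5 carries a phenyl group and is triple-bonded to N3, which bears a formal positive charge. N3 is joined to C4, a carbon with one hydrogen and a formal negative charge. C4 is attached to C2, and C2 is double-bonded to C6. Both of these alkene carbons belong to a ring. That ring is five-membered and all carbon, and three methylene groups complete it. C6 also carries the methyl carbon C8, and H8 is one of the three hydrogens on C8.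

The chain from C8 to C5 runs through C6, C2, C4 and N3, six atoms in all. H8 passes from one end of that chain to the other: the H8-C8 bond breaks and the H8-C5 bond forms. C5 then carries the former H8 beside its phenyl group, and its triple bond to nitrogen becomes a double bond. C8-C6 rises to a double bond, and C8 ends as a terminal methylene carbon. C2-C4 rises to a double bond, while C6-C2 drops to a single bond. No atom on the right side bears a formal charge.

Each barrier stands above the reactant at its lowest located minimum; no structure was relaxed in a solvent model: each such model acts on the gas-phase geometries as they are; all barriers rest on electronic energies from B3LYP-D3(BJ)/def2-SVP.

This step has a barrier of 14.3 kcal/mol in the gas phase and one of 15.3 kcal/mol in a conductor-like polarizable continuum model of acetonitrile, and the shift is +1.0 kcal/mol.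

With 166 steps of this class counted, eight of ten shifts lie from +0.8 kcal/mol to +1.5 kcal/mol, around a median of +1.2 kcal/mol; this step is one of the counted; it lies within that span.

Where a further step of this class comes in, the class's rule gives that step's barrier in the conductor-like model of acetonitrile as the one in the gas phase plus 1.2 kcal/mol; the margin on that is 0.4 kcal/mol (so far does the span reach from its median); the margin tells how well the one medium's barrier can stand in for the other's, nothing on the continuum model's accuracy.

This step's barrier by the rule is 14.3 kcal/mol plus 1.2 kcal/mol, which is 15.5 kcal/mol; the barrier computed in the conductor-like model of acetonitrile is 15.3 kcal/mol; the gap, 0.2 kcal/mol, lies inside the margin; the barrier in the gas phase, left as it is, lies 1.0 kcal/mol from the value computed in the conductor-like model of acetonitrile.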